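Let us begin with what stands on the board: `C/[N+:1]([CH2-:5])=[CH:9]/[C:3](C)=O.C[CH:8]=[CH2:6]>>C[N:1]1[CH2:5][CH2:6][C@@H:8](C)[C@H:9]1[C:3](C)=O`. On the left-hand molecule, N1 carries a methyl group and a formal positive charge, and it stands between two carbons. C5 is a bare methylene end with the formal negative charge. C9 is joined to N1 by a double bond, has one hydrogen, and bears the carbonyl carbon C3, which in turn carries a methyl group. On the alkene, C8 carries the methyl group and C6 is the unsubstituted methylene end. The labels tell us how the two molecules meet: C9-C8 forms at the end with the carbonyl group and the methyl group, and C5-C6 forms between the two unsubstituted ends. C8-C6 drops to a single bond, and so does N1-C9. N1, C5, C6, C8 and C9 make up the five-membered ring of the product.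

As drawn, from left to right, this step is a 1,3-dipolar cycloaddition of an azomethine ylide to an alkene.

We have one saddle point for this step, exo and with the C3 carbonyl group s-cis to the reacting double bond beside it, and this saddle point was optimised at B3LYP-D3(BJ)/def2-SVP, as were the minima on both sides. Every other level we use is a single point on those geometries. So we have three questions for the board. How high is the saddle point at its own level? What does its height become when we start from the complex of the two partners? And what do the other levels give?

Energies are given in electronic energy at B3LYP-D3(BJ)/def2-SVP in the gas phase and a barrier is counted from the separated molecules, unless something else is named. For the climb from the two separate molecules, the calculation finds a barrier of 0.9 kcal/mol above the separated molecules, in electronic energy at B3LYP-D3(BJ)/def2-SVP in the gas phase. Starting from the complex, we have a barrier of 6.9 kcal/mol above the complex of the two partners, in electronic energy at B3LYP-D3(BJ)/def2-SVP in the gas phase. Counted from the complex of the two partners the barrier in electronic energy at B3LYP-D3(BJ)/def2-SVP in the gas phase is 6.0 kcal/mol higher than counted from the separated molecules. One caution: in a basis of this size each partner borrows the other's basis functions once the two are close, which lowers the complex and the transition state by a few kcal/mol against the separated molecules (basis-set superposition).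

Now we turn to the single points. The next entry on our board is a barrier of 2.7 kcal/mol above the separated molecules, in electronic energy at PBE0-D3(BJ)/def2-TZVP//B3LYP-D3(BJ)/def2-SVP in the gas phase. After it we write down a barrier of 6.0 kcal/mol above the separated molecules, in electronic energy at ωB97M-V/def2-TZVP//B3LYP-D3(BJ)/def2-SVP in the gas phase.

What about the far end of the step, the closed ring? At the level of the geometries, the computed value is a reaction energy of -50.8 kcal/mol between the separate, relaxed molecules of the two sides, in electronic energy at B3LYP-D3(BJ)/def2-SVP in the gas phase. The first single point brings a reaction energy of -54.8 kcal/mol between the separate, relaxed molecules of the two sides, in electronic energy at PBE0-D3(BJ)/def2-TZVP//B3LYP-D3(BJ)/def2-SVP in the gas phase. The second brings a reaction energy of -56.1 kcal/mol between the separate, relaxed molecules of the two sides, in electronic energy at ωB97M-V/def2-TZVP//B3LYP-D3(BJ)/def2-SVP in the gas phase.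

That leaves one question: how far apart do the barriers lie, level by level? We take the levels in the same order. Set against B3LYP-D3(BJ)/def2-SVP, PBE0-D3(BJ)/def2-TZVP//B3LYP-D3(BJ)/def2-SVP raises the barrier, counted from the separated molecules, by 1.8 kcal/mol; both barriers are in electronic energy in the gas phase. Set against B3LYP-D3(BJ)/def2-SVP, ωB97M-V/def2-TZVP//B3LYP-D3(BJ)/def2-SVP raises the barrier, counted from the separated molecules, by 5.1 kcal/mol; both barriers are in electronic energy in the gas phase.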